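How high is the barrier when this ether rearranges through a chair, and how high when it rearranges through a boat?

Let us start with the drawing, before any energy. The reactant is `O=C(C(F)(F)F)/[CH:6]=[CH:7]/[CH2:9][O:8][CH:3]=[CH2:5]`. C6 bears the trifluoroacetyl group and is doubly bonded to C7. C7 is joined to the methylene carbon C9, and C9 carries the ether oxygen O8. On the other side of O8 stands the vinyl group, with C3 attached to the oxygen and the methylene end C5 at its tip. Read along the chain and you meet six atoms in a row: C5, C3, O8, C9, C7, C6.

The bond changes are the same on both paths. C5-C6 forms and O8-C9 breaks. C3-O8 rises to a double bond, and C9-C7 rises to a double bond. C5-C3 drops to a single bond, and C7-C6 drops to a single bond. The boat path leads to `[CH2:9]=[CH:7][C@@H:6]([CH2:5][CH:3]=[O:8])C(=O)C(F)(F)F` and the chair path to `[CH2:9]=[CH:7][C@H:6]([CH2:5][CH:3]=[O:8])C(=O)C(F)(F)F`, two drawings with the same connections and opposite configuration at C6. These are mirror images, and the hand drawn is arbitrary: each path gives both. In both transition states the reacting atoms form a ring of six atoms, and in each the trifluoroacetyl carbonyl is s-cis to the reacting double bond beside it. One ring is a boat and the other a chair.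

Before any number was known, the forecaster reasoned that the vinyl and allyl fragments would lie staggered in the chair. The forecaster reasoned that they would lie eclipsed in the boat, with the hydrogens on C3 and C7 approaching across the ring. The filled orbitals of the two fragments should repel each other there, C3 over C7. The trifluoroacetyl group should be able to take a pseudoequatorial position in the chair because the starting alkene is trans. That acceptor might soften the chair preference somewhat, but the forecaster thought that the preference would remain. The forecaster expected that the chair path would have the lower barrier. It guessed a definite size for the gap, somewhat reduced by the acceptor on C6.

For the energies that come next, the level is ωB97M-V/def2-TZVP//B3LYP-D3(BJ)/def2-SVP in the gas phase and the energies are given in electronic energy, unless something else is named; a barrier is counted from the reactant at its lowest located minimum. On the ordering of the two barriers, the blind forecast that the chair path would have the lower barrier holds: the barrier in electronic energy above the reactant at its lowest located minimum at ωB97M-V/def2-TZVP//B3LYP-D3(BJ)/def2-SVP in the gas phase on the boat path, 40.2 kcal/mol, is higher than that on the chair path, 35.5 kcal/mol. The blind forecast of 4.0 kcal/mol for the gap by which the chair path would lie below the other, both barriers taken in electronic energy above the reactant at its lowest located minimum at ωB97M-V/def2-TZVP//B3LYP-D3(BJ)/def2-SVP in the gas phase, came out 0.7 kcal/mol too small, which counts as a hit.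

Now let us walk each path to its transition state, beginning with the boat. Its optimised saddle point has C5-C6 at 2.46 Å and O8-C9 at 2.00 Å at the boat transition state. To judge how far those bonds have come we need a scale, and by bond order is meant the Wiberg bond order in the IAO basis, at B3LYP-D3(BJ)/def2-SVP. On average the two forming and breaking bonds stand at 44% of their change in bond order at the boat transition state, and at the boat transition state, O8-C9 is further along than C5-C6. This structure also comes with a synchronicity of 0.60 at the boat transition state.

The chair gets the same questions. Its saddle point has C5-C6 at 2.38 Å and O8-C9 at 1.96 Å at the chair transition state. On average the two forming and breaking bonds stand at 44% of their change in bond order, and at the chair transition state, O8-C9 is further along than C5-C6. Here the calculation gives a synchronicity of 0.68 at the chair transition state.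

Now for the verdict on the two paths: the chair path is favoured over the boat path, of the paths computed, and the barrier in electronic energy above the reactant at its lowest located minimum at ωB97M-V/def2-TZVP//B3LYP-D3(BJ)/def2-SVP in the gas phase of the chair path lies 4.7 kcal/mol below that of the boat path.

Next, let us set the two saddle points side by side, one question at a time. On their place along the path, the transition state is central in both paths. On the progress of the bonds, the mean share of their change in bond order that the two forming and breaking bonds have made at the boat transition state, 44%, and that at the chair transition state, 44%, are about the same. For the breaking bond, O8-C9 at the chair transition state, 1.96 Å, is shorter than that bond at the boat transition state, 2.00 Å. On balance between the two bonds, the synchronicity at the chair transition state, 0.68, is larger than that at the boat transition state, 0.60. For the overall reaction, the reaction energy in electronic energy between the separate, relaxed molecules of the two sides at ωB97M-V/def2-TZVP//B3LYP-D3(BJ)/def2-SVP in the gas phase on the boat path, -14.5 kcal/mol, and that on the chair path, -14.5 kcal/mol, are about the same. The energies from the geometry optimisation can be read as well: the barrier in electronic energy above the reactant at its lowest located minimum at B3LYP-D3(BJ)/def2-SVP in the gas phase on the boat path, 32.6 kcal/mol, is higher than that on the chair path, 29.1 kcal/mol.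

One last question: does the length of the forming bond at the transition state go along with the barrier?

In this pair the lower barrier in electronic energy above the reactant at its lowest located minimum at ωB97M-V/def2-TZVP//B3LYP-D3(BJ)/def2-SVP in the gas phase goes with the shorter C5-C6 distance at the transition state.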